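A forecaster working blind had the drawn structures, the bonds that change, the level and the medium in front of it, and it had no number from the calculation. The reaction as drawn is `COc1cccc[n:2]1.[CH3:4][Br:1]>>COc1cccc[n+:2]1[CH3:4].[Br-:1]`. As drawn, from left to right, this step is a Menshutkin-type alkylation of an azine at nitrogen by an alkyl halide. Partner A is `COc1cccc[n:2]1`, which bears N2, and partner B is `[CH3:4][Br:1]`, which bears Br1 and C4. Partner A has a six-membered ring with one nitrogen. That nitrogen is N2, and a methoxy group stands on the ring carbon next to it. Partner B is a single carbon, C4, that bears three hydrogens and Br1. In the step N2-C4 forms and C4-Br1 breaks. On the right-hand side N2 carries a formal positive charge, and Br1 stands alone as the bromide anion.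

From these structures the forecaster reasoned toward a barrier. The forecaster judged the methoxy group to be a mixed influence on the ring. It reasoned that the oxygen lone pair might feed electron density into the ring. The forecaster argued that the pull of the same oxygen would reduce the nucleophilicity of the lone pair on N2. It also reasoned that the group would stand in the way of the incoming methyl carbon and would have to rotate somewhat aside as the new bond forms. The forecaster concluded that both effects should push the barrier from the complex of the two partners somewhat above that of a pyridine with no such neighbour. The forecaster pictured C4-Br1 stretched beyond its resting length at the transition state, while N2-C4 should still be long. The forecaster reasoned that a weakened nucleophile and products only moderately favoured should put the transition state near the middle of the path. It concluded that the position would be central.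

The calculation now speaks to these points in turn, beginning with the saddle point itself. The optimised structure has a single imaginary frequency of 468i cm-1 and an angle N2-C4-Br1 of 179° at the transition state. Along the path the bonds change in one stage. On the bromine side, the path opens with C4-Br1 at 1.97 Å at the reactant end of the path and reaches C4-Br1 at 2.40 Å at the transition state. For this bond, the forecast of 2.40 Å for C4-Br1 is exactly the calculated value and counts as a hit. The nitrogen side shows N2-C4 at 2.16 Å. The forecast of 2.10 Å for N2-C4 is 0.06 Å shorter than the calculated value and counts as a hit. The path closes with N2-C4 at 1.48 Å at the product end of the path.

How far have the two bonds come at the saddle point? By bond order is meant the Wiberg bond order in the IAO basis, by charge the IAO charge, at B3LYP-D3(BJ)/ma-def2-SVP (with p functions on hydrogen). The computed structure has an N2-C4 bond order of 0.32 at the transition state and a C4-Br1 bond order of 0.55. N2-C4 has made 33% of its change in bond order, and C4-Br1 has made 45% of its change in bond order. The two forming and breaking bonds have made 39% of their change in bond order on average, with a synchronicity of 0.85 at the transition state. The blind forecast that the transition state would be central does not hold: this is an early transition state.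

Three atoms deserve a look for their charges. The calculation sets -0.34 e on N2 at the reactant end of the path beside -0.21 e on N2 at the transition state. Next to them stand -0.41 e on C4 at the reactant end of the path and -0.26 e on C4 at the transition state. Bromine completes the set with -0.12 e on Br1 at the reactant end of the path and -0.58 e on Br1 at the transition state. Counted by molecule, partner A has given up 0.26 e of charge at the transition state, and partner B has taken up 0.26 e of charge at the transition state.

What remains is the energy of the step. Energies are given in electronic energy at ωB97M-V/def2-TZVP//B3LYP-D3(BJ)/ma-def2-SVP (with p functions on hydrogen) in a conductor-like polarizable continuum model of acetonitrile, unless something else is named, and a barrier is counted from the complex of the two partners; the geometries were optimised in that medium too. Between the two ends, the computed result is a reaction energy in electronic energy between the minima at the two ends of the path at ωB97M-V/def2-TZVP//B3LYP-D3(BJ)/ma-def2-SVP (with p functions on hydrogen) in a conductor-like polarizable continuum model of acetonitrile that comes to -18.4 kcal/mol. The climb to the saddle point comes out as a barrier of 16.9 kcal/mol in electronic energy above the complex of the two partners at ωB97M-V/def2-TZVP//B3LYP-D3(BJ)/ma-def2-SVP (with p functions on hydrogen) in a conductor-like polarizable continuum model of acetonitrile. The blind forecast of 24.0 kcal/mol for the barrier in electronic energy above the complex of the two partners at ωB97M-V/def2-TZVP//B3LYP-D3(BJ)/ma-def2-SVP (with p functions on hydrogen) in a conductor-like polarizable continuum model of acetonitrile lies 7.1 kcal/mol over the calculated value.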